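`C[S:7][O:8][C@H:4](c1c(F)c(F)c(F)c(F)c1F)[C:3]#[CH:5]`

As drawn, the sulfur S7 of the reactant `[CH:5]#[C:3][C@H:4]([O:8][S:7]C)c1c(F)c(F)c(F)c(F)c1F` carries a methyl group and is bonded to O8. O8 in turn sits on C4, a carbon that also bears a hydrogen, a pentafluorophenyl group and the alkyne carbon C3. The alkyne ends in C5, which carries a hydrogen. In the product `C[S@:7](=[O:8])[CH:5]=[C:3]=[CH:4]c1c(F)c(F)c(F)c(F)c1F`, S7 keeps its methyl group, is bonded to C5 and carries O8 as a sulfoxide oxygen, while C5, C3 and C4 make up an allene with the pentafluorophenyl group on C4.

The step drawn here, read from left to right, is a [2,3]-sigmatropic rearrangement of a propargylic sulfenate to an allenyl sulfoxide.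

Setting the two drawings side by side, the C5-S7 bond forms and the C4-O8 bond breaks. C3-C4 rises to a double bond, C3-C5 drops from a triple to a double bond, and O8-S7 gains double-bond character. At the transition state the reacting atoms form a ring of five atoms.

How high is the saddle point between these two structures, and what does "the barrier" mean when several kinds of energy can be quoted for it? Unless something else is named, an energy here is an electronic energy at ωB97M-V/def2-TZVP on geometries from B3LYP-D3(BJ)/def2-SVP in the gas phase, and a barrier is counted from the reactant at its lowest located minimum. On that footing the calculation finds a barrier of 21.3 kcal/mol in electronic energy above the reactant at its lowest located minimum at ωB97M-V/def2-TZVP//B3LYP-D3(BJ)/def2-SVP in the gas phase.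

The first departure from the bare electronic energy is the zero-point term. With it the saddle point stands at a barrier of 20.1 kcal/mol in electronic energy with zero-point energy above the reactant at its lowest located minimum at ωB97M-V/def2-TZVP//B3LYP-D3(BJ)/def2-SVP in the gas phase. Read as a shift, going from electronic energy to electronic energy with zero-point energy at B3LYP-D3(BJ)/def2-SVP in the gas phase lowers the barrier, counted from the reactant at its lowest located minimum, by 1.2 kcal/mol. Enthalpy comes next, with a barrier of 19.7 kcal/mol in enthalpy above the reactant at its lowest located minimum at ωB97M-V/def2-TZVP//B3LYP-D3(BJ)/def2-SVP in the gas phase. As a shift, going from electronic energy to enthalpy at B3LYP-D3(BJ)/def2-SVP in the gas phase lowers the barrier, counted from the reactant at its lowest located minimum, by 1.6 kcal/mol.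

The free energy of activation is the difference in Gibbs energy between the transition state and the starting minimum, the quantity that enters a rate constant. The harmonic treatment yields a barrier of 21.5 kcal/mol in free energy (harmonic, 1 atm) above the reactant at its lowest located minimum at ωB97M-V/def2-TZVP//B3LYP-D3(BJ)/def2-SVP in the gas phase. Read as a shift, going from electronic energy to free energy (harmonic, 1 atm) at B3LYP-D3(BJ)/def2-SVP in the gas phase moves the barrier, counted from the reactant at its lowest located minimum, by 0.2 kcal/mol, which counts as about the same. Treating the low modes separately gives a barrier of 20.9 kcal/mol in free energy (low modes after Grimme, 1 atm) above the reactant at its lowest located minimum at ωB97M-V/def2-TZVP//B3LYP-D3(BJ)/def2-SVP in the gas phase. As a shift, going from electronic energy to free energy (low modes after Grimme, 1 atm) at B3LYP-D3(BJ)/def2-SVP in the gas phase moves the barrier, counted from the reactant at its lowest located minimum, by 0.4 kcal/mol, which counts as about the same. The standard state is the last choice among the kinds of energy. Under the harmonic treatment it gives a barrier of 21.5 kcal/mol in free energy (harmonic, 1 M) above the reactant at its lowest located minimum at ωB97M-V/def2-TZVP//B3LYP-D3(BJ)/def2-SVP in the gas phase, and with the low modes treated separately the calculation arrives at a barrier of 20.9 kcal/mol in free energy (low modes after Grimme, 1 M) above the reactant at its lowest located minimum at ωB97M-V/def2-TZVP//B3LYP-D3(BJ)/def2-SVP in the gas phase.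

From where is the count taken? The step starts from one molecule alone. The path has a starting point of its own, and for the saddle point the calculation gives a barrier of 21.3 kcal/mol in electronic energy above the minimum at the reactant end of the path at ωB97M-V/def2-TZVP//B3LYP-D3(BJ)/def2-SVP in the gas phase.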